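A: We start at the reactant end of the path, with every bond as drawn on the left of this reaction: `C/[CH:9]=[C:5](\F)C(=[OH+])[CH:1]=[CH2:2]>>C[C@@H:9]1[CH2:2][CH+:1]C(O)=[C:5]1F`.

B: What stands on the left?

A: An open chain. In its middle stands a carbon doubly bonded to an oxygen that bears a hydrogen and the formal positive charge. That carbon carries two arms. One is a vinyl group: C1 sits on the carbon, C2 is a methylene end, and C2-C1 is drawn double. The other arm starts at C5, which bears the fluorine; C5-C9 is drawn double, and C9 bears the methyl group.

B: And on the right?

A: A ring of five atoms: C9, C2, C1, the carbon that now bears a hydroxyl group, and C5. The drawing places the formal positive charge on C1 and a double bond between C5 and the hydroxyl carbon.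

B: Which bonds have to change?

A: C2-C9 forms, and this new bond closes the ring. C2-C1 drops to a single bond. C5-C9 drops to a single bond as well.

B: What do we call the step?

A: The step drawn here, read from left to right, is a Nazarov cyclisation.

B: What conventions do we use along the path?

A: Here energies are given in electronic energy at B3LYP-D3(BJ)/def2-SVP in the gas phase, unless something else is named, and a barrier is counted from the minimum at the reactant end of the path. Further, the charges are IAO charges and the bond orders are of Wiberg's kind, in the IAO basis. The path runs in one stage. Now take C2 and C9, the two atoms of the new bond. 27% into the stretch of the path in which the bonds change, the electronic energy at B3LYP-D3(BJ)/def2-SVP in the gas phase stands at 14.9 kcal/mol above the minimum at the reactant end of the path; C2-C9 is 2.46 Å long (bond order 0.17).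

B: How high is the barrier of the step?

A: The calculation finds a 19.2 kcal/mol barrier in electronic energy above the minimum at the reactant end of the path at B3LYP-D3(BJ)/def2-SVP in the gas phase, and beside it stands an 18.3 kcal/mol barrier in electronic energy above the minimum at the reactant end of the path at ωB97M-V/def2-TZVP//B3LYP-D3(BJ)/def2-SVP in the gas phase.

B: Where does the transition state lie?

A: The transition state comes at 51% of the stretch of the path in which the bonds change.

B: How far has the bond change come at that point?

A: Judged by how far the bond change has come at the transition state, 40% (under 40% early, over 60% late), the transition state is central; the per cent of the stretch says where it lies on the way, which is another measure.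

B: What do C2 and C9 show at the transition state?

A: 51% into the stretch of the path in which the bonds change, the electronic energy at B3LYP-D3(BJ)/def2-SVP in the gas phase stands at 19.2 kcal/mol above the minimum at the reactant end of the path; C2-C9 is 2.14 Å long (bond order 0.42). At 51% of that stretch the path is not yet at its end: the energy there lies 22.7 kcal/mol above the minimum at the product end of the path. The step comes out with a -3.5 kcal/mol reaction energy in electronic energy between the minima at the two ends of the path at B3LYP-D3(BJ)/def2-SVP in the gas phase.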